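Two bonds have to be made in `C[C:4]#[N+:7][S-:5].COC(=O)[C:3]#[N:6]>>COC(=O)[c:3]1[s:5][n:7][c:4](C)[n:6]1`: C4-N6 and S5-C3. No bond is drawn as breaking outright. C4-N7 and N6-C3 are triple bonds on the left of the arrow; on the right of it both stand in the ring.

Take the two molecules one at a time. The nitrile sulfide `C[C:4]#[N+:7][S-:5]` is a chain: a methyl group on C4, then C4 bonded to N7, then N7 bonded to S5. N7 carries the formal positive charge and S5 the formal negative charge. The other molecule, `COC(=O)[C:3]#[N:6]`, is a methyl ester whose carbonyl carbon is bonded to C3, and C3 is bonded to N6.

The bond between N7 and S5 is there on both sides of the arrow. Going round the ring of the product `COC(=O)[c:3]1[n:6][c:4](C)[n:7][s:5]1`, one meets C3, S5, N7, C4, N6 and then C3 again. C3 keeps the ester group, and C4 keeps the methyl group. That ring has five members. Each of the two new bonds links one molecule to the other, so both are needed to close the ring. As drawn, from left to right, this step is a 1,3-dipolar cycloaddition of a nitrile sulfide to a nitrile.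

Two conventions are needed to follow the step along its path. The bond orders are of Wiberg's kind, in the IAO basis. Unless something else is named, an energy here is an electronic energy at B3LYP-D3(BJ)/def2-SVP in the gas phase, and a barrier is counted from the complex of the two partners. The path has a single stage. The bonds to look at on the way are C4-N6 and S5-C3. 25% into the stretch of the path in which the bonds change, the electronic energy at B3LYP-D3(BJ)/def2-SVP in the gas phase stands at 9.3 kcal/mol above the complex of the two partners; C4-N6 is 2.14 Å long (bond order 0.22), S5-C3 is 2.65 Å long (0.21).

Where does the transition state lie? The transition state lies at 31% of the stretch of the path in which the bonds change.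

How high is the barrier? The calculation gives a barrier in electronic energy above the complex of the two partners at B3LYP-D3(BJ)/def2-SVP in the gas phase that comes to 9.6 kcal/mol. Beside it stands a barrier in electronic energy above the complex of the two partners at ωB97M-V/def2-TZVP//B3LYP-D3(BJ)/def2-SVP in the gas phase that comes to 11.8 kcal/mol.

How far have the bond changes come at the transition state? Judged by how far the bond changes have come at the transition state, 22% on average (under 40% early, over 60% late), the transition state is early; the per cent of the stretch says where it lies on the way, which is another measure.

How do C4-N6 and S5-C3 stand further along the path? 74% into the stretch of the path in which the bonds change, the electronic energy at B3LYP-D3(BJ)/def2-SVP in the gas phase stands at 18.3 kcal/mol below the complex of the two partners; C4-N6 is 1.48 Å long (bond order 1.02), S5-C3 is 2.19 Å long (0.78).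

The point at 74% of that stretch is not the path's end: its energy stands 29.3 kcal/mol above the minimum at the product end of the path. The step has a reaction energy of -47.6 kcal/mol in electronic energy between the minima at the two ends of the path at B3LYP-D3(BJ)/def2-SVP in the gas phase.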